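`C1C[N+:2]([O-:6])=[CH:9]C1.FC(F)[C:8]#[CH:7]`

Drawn out, both reactions use the same five-membered ring partner, `C1C[N+:2]([O-:6])=[CH:9]C1`: N2 carries O6 and is double-bonded to C9, and C9 bears one hydrogen. The other partner is a terminal alkyne with a hydrogen on C7 and the varied group on C8, either the difluoromethyl group in `FC(F)[C:8]#[CH:7]` or the cyanomethyl group in `N#CC[C:8]#[CH:7]`. Nothing else differs between the two reactions.

The full scheme for the difluoromethyl member is `C1C[N+:2]([O-:6])=[CH:9]C1.FC(F)[C:8]#[CH:7]>>FC(F)[C:8]1=[CH:7][O:6][N:2]2CCC[C@@H:9]21`. Two bonds form, C9-C8 and O6-C7. C9-N2 drops to a single bond, and C8-C7 ends up as a double bond. The product `FC(F)[C:8]1=[CH:7][O:6][N:2]2CCC[C@H:9]12` has a second five-membered ring fused to the old one, and the cyanomethyl member gives `N#CC[C:8]1=[CH:7][O:6][N:2]2CCC[C@H:9]12`. So the change sits on an atom that gains a bond. In both members a saturated carbon joins the group to C8; it bears two fluorines in one and a nitrile in the other.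

The forecaster reasoned that two fluorines on that carbon would pull harder on the alkyne than a nitrile whose nitrogen is set one bond further out. It reasoned that a nitrone should add faster to a more depleted alkyne, and that the difluoromethyl member should have the lower barrier. The forecaster thought that the broader difluoromethyl group would pay a penalty as C8 approaches C9, and that this should keep the difference down. In the forecaster's view the pull would still outweigh that penalty.

Unless something else is named, an energy here is an electronic energy at ωB97M-V/def2-TZVP on geometries from B3LYP-D3(BJ)/def2-SVP in the gas phase and a barrier is counted from the separated molecules. On the order of the two barriers, the blind forecast that the difluoromethyl member would have the lower barrier holds: the barrier in electronic energy above the separated molecules at ωB97M-V/def2-TZVP//B3LYP-D3(BJ)/def2-SVP in the gas phase for the cyanomethyl member, 11.0 kcal/mol, is higher than that for the difluoromethyl member, 6.6 kcal/mol. The blind forecast of 1.0 kcal/mol for the gap by which the difluoromethyl member would lie below the other, both barriers taken in electronic energy above the separated molecules at ωB97M-V/def2-TZVP//B3LYP-D3(BJ)/def2-SVP in the gas phase, came out 3.4 kcal/mol too small. Set side by side, the barrier in electronic energy above the separated molecules at ωB97M-V/def2-TZVP//B3LYP-D3(BJ)/def2-SVP in the gas phase of the difluoromethyl member lies 4.4 kcal/mol below that of the cyanomethyl member.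

What does the transition state look like in each member? Bond orders are Wiberg bond orders in the IAO basis, at B3LYP-D3(BJ)/def2-SVP. The bond to ask about is C9-C8, at the atom with the group, and then O6-C7 at the other alkyne carbon. How long is each, and how far has each come? The two members are about the same in the C9-C8 distance, the O6-C7 distance, the share of its change in bond order that C9-C8 has made and the share of its change in bond order that O6-C7 has made, all at the transition state. The transition state is early in both members. Bond against bond, at the transition state of the difluoromethyl member, C9-C8 and O6-C7 are about equally far along, and C9-C8 and O6-C7 are about equally far along at the transition state of the cyanomethyl member.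

At the product end of the step, the reaction energy in electronic energy between the separate, relaxed molecules of the two sides at ωB97M-V/def2-TZVP//B3LYP-D3(BJ)/def2-SVP in the gas phase for the difluoromethyl member, -56.6 kcal/mol, is lower than that for the cyanomethyl member, -52.4 kcal/mol. Back at the two barriers, the barrier in electronic energy above the separated molecules at B3LYP-D3(BJ)/def2-SVP in the gas phase for the difluoromethyl member, 0.7 kcal/mol, is lower than that for the cyanomethyl member, 5.9 kcal/mol.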